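Start with what the forecaster could see, and what stayed hidden. It had the drawn structures, the bonds that change, and the method; it had no energy, no length, no bond order from the calculation. You are in the same position for the next few minutes, so look at the drawing with me: `C[C:4]1=[CH:6][CH:1]=[CH:9]C1.C[N:2]=[O:3]>>C[C@:4]12C[C@H:9]([CH:1]=[CH:6]1)[O:3][N:2]2C`.

Who are the two players? Partner A is `C[C:4]1=[CH:6][CH:1]=[CH:9]C1`, which bears C1, C4, C6 and C9, and partner B is `C[N:2]=[O:3]`, which bears N2 and O3. In partner A the four labelled carbons make a chain inside a five-membered ring, with C4 and C9 as the ends and C6 and C1 in the middle. C4 carries a methyl group; C9 carries only a hydrogen. Partner B is a methyl group on a nitrogen that is doubly bonded to oxygen. Now read the product. The bond C4-N2 forms and the bond C9-O3 forms. The inner bond C6-C1 rises to a double bond, while C4-C6 drops to a single bond. C1-C9 drops to a single bond too, and so does N2-O3. The result is a bicyclic product with C4 as a bridgehead that keeps its methyl group.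

How did the forecaster argue from that drawing? The forecaster reasoned that both partners are reactive, so the climb should be small. It thought that the empty orbital of partner B is weighted toward nitrogen, so that nitrogen would normally bond first. The forecaster argued that the methyl group on C4 would get in the way of nitrogen. The carbon-nitrogen contact was therefore expected to stay the longer one at the saddle point, and the carbon-oxygen contact at the open end was expected to be the shorter one. The forecaster assumed a strong release of heat, and from that it inferred that the transition state would come early.

Now to the calculation, one question at a time. Where do the two new bonds stand at the saddle point? Take the methyl-bearing end of the chain, where the optimised structure has C4-N2 at 1.85 Å at the transition state. For this contact, the forecast of 2.35 Å for C4-N2 is 0.50 Å longer than the calculated value. At the other end of the chain you find C9-O3 at 2.50 Å. The forecast of 2.05 Å for C9-O3 is 0.45 Å shorter than the calculated value. For scale, the finished bicycle has C4-N2 at 1.51 Å at the product end of the path and C9-O3 at 1.45 Å.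

Lengths are one measure; how far has the bonding itself come? A word on definitions: the bond orders are of Wiberg's kind, in the IAO basis and the charges are IAO charges, at B3LYP-D3(BJ)/def2-SVP. In these terms C4-N2 has covered 53% of the way to its product bond order at the transition state, and C9-O3 has covered 17% of the way to its product bond order. The rest of the six-membered ring of reacting atoms can be read in the same way: the inner bond shows a bond order of 1.31 for C6-C1, and the nitroso bond shows a bond order of 1.51 for N2-O3. Does charge move between the two molecules? It does: partner A has given up 0.19 e of charge at the transition state. On the oxygen you can follow this, with a charge of -0.25 e on O3 at the reactant end of the path and a charge of -0.36 e on O3 at the transition state. Looking at both new bonds at once, on average the two forming bonds stand at 35% of their change in bond order. As to the place of the saddle point on the path, the blind forecast that the transition state would be early holds: the saddle point is early.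

What does it cost to get there? Before any energy, the convention: energies are given in enthalpy at B3LYP-D3(BJ)/def2-TZVP//B3LYP-D3(BJ)/def2-SVP in the gas phase, unless something else is named, and a barrier is counted from the separated molecules. Split the climb into its parts and you see where the cost lies: the 13.3 kcal/mol of electronic energy to distort partner A, the 3.0 kcal/mol of electronic energy to distort partner B and the electronic interaction energy of -13.8 kcal/mol between them add up to the barrier of 2.5 kcal/mol in electronic energy above the separated molecules at B3LYP-D3(BJ)/def2-SVP in the gas phase. Between the two partners, the electronic distortion energy of partner A at B3LYP-D3(BJ)/def2-SVP in the gas phase, 13.3 kcal/mol, is larger than that of partner B, 3.0 kcal/mol. What is there on the far side of the hill? The computed balance of the step is a reaction energy of -9.0 kcal/mol in enthalpy between the separate, relaxed molecules of the two sides at B3LYP-D3(BJ)/def2-TZVP//B3LYP-D3(BJ)/def2-SVP in the gas phase. That leaves the height of the hill itself, for which the calculation gives a barrier of 8.4 kcal/mol in enthalpy above the separated molecules at B3LYP-D3(BJ)/def2-TZVP//B3LYP-D3(BJ)/def2-SVP in the gas phase. Set against that number, the blind forecast of 9.5 kcal/mol for the barrier in enthalpy above the separated molecules at B3LYP-D3(BJ)/def2-TZVP//B3LYP-D3(BJ)/def2-SVP in the gas phase lies 1.1 kcal/mol over the calculated value and counts as a hit. For steps of this kind the more reliable ωB97M-V/def2-TZVP puts the reaction energy about 8 kcal/mol lower than B3LYP-D3(BJ)/def2-TZVP does, which would make it about -17 kcal/mol in enthalpy for this step. For steps much like this one ωB97M-V/def2-TZVP puts the barrier about 4 kcal/mol higher than B3LYP-D3(BJ)/def2-TZVP does.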